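What was the forecaster's first thought on seeing these structures? The forecaster pictured an open chain closing into a small cage in one motion. I start from `[H]/[N:4]=[C:8](\[O:3][CH:9]=[O:2])[CH:10]=[O:7]` and must arrive at `[O:2]1[NH:4][C@@H:10]2[O:7][C@H:9]1[O+:3]=[C-:8]2`.

I read the bonds off the drawing. N4 is double-bonded to C8 in the reactant. C8 also carries O3 and the aldehyde carbon C10. O3 carries the formyl carbon C9. In the product N4 has left C8. So N4-C8 breaks. N4-C10 forms. N4-O2 forms. C9-O7 forms. That makes three new bonds and one lost bond. The product is bicyclic, and it is drawn with a positive charge on O3 and a negative charge on C8.

Now the forecast, step by step. The forecaster reasoned that nothing in the reactant helps this change. It reasoned that the conjugation between imine, ester oxygen and aldehyde would have to be given up. It thought that a strong double bond at nitrogen would be traded for a weak nitrogen-oxygen single bond. It thought that the carbanion would find support only in the neighbouring positive oxygen. The product should therefore sit very high, in the forecaster's view. The transition state should then look like the product. The forecaster expected a very large barrier, since so much bonding would have to be rearranged. It expected the imine bond to be essentially severed at the saddle point, stretched past a single bond. It expected the new nitrogen-oxygen bond to be somewhat longer there than in the finished product.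

I commit to that and turn to the calculation. Geometry comes ahead of energy. The imine bond begins with N4-C8 measuring 1.26 Å at the reactant end of the path. The calculation gives, for the saddle point, N4-C10 at 1.80 Å and C9-O7 at 1.50 Å and N4-O2 at 1.47 Å and N4-C8 at 1.49 Å at the transition state. For reference, the calculation gives N4-O2 measuring 1.47 Å at the product end of the path and N4-C10 measuring 1.47 Å.

How far has each bond gone? A word on the measures: the bond orders are of Wiberg's kind, in the IAO basis and the charges are IAO charges, at B3LYP-D3(BJ)/def2-SVP. The calculation gives a bond order of 0.90 for N4-O2 at the transition state and a bond order of 0.94 for N4-C8. In terms of progress, N4-O2 stands at 95% of its change in bond order, and N4-C8 stands at 52% of its change in bond order. I note that at the transition state, N4-O2 is further along than N4-C8. For the two other closures, the bond order of N4-C10 at the transition state, 0.50, is smaller than that of C9-O7, 0.79. Over the set, the four forming and breaking bonds have made 68% of their change in bond order on average at the transition state.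

What is the sequence? By the calculation, along the path N4-O2 changes before N4-C8. Likewise along the path C9-O7 changes before N4-C10. As for the shape, the path runs in two stages through a single transition state, with no minimum between them.

Where does the charge go? On the carbon that nitrogen leaves, the calculation gives C8 with a charge of 0.30 e at the reactant end of the path, then C8 with a charge of -0.16 e at the transition state. On nitrogen it gives N4 with a charge of -0.39 e at the reactant end of the path, then N4 with a charge of -0.13 e at the transition state.

Now I need energies. The convention: what follows is electronic energy at ωB97M-V/def2-TZVP on geometries from B3LYP-D3(BJ)/def2-SVP in the gas phase wherever nothing else is named, with each barrier counted from the minimum at the reactant end of the path. The calculation gives a 110.4 kcal/mol barrier in electronic energy above the minimum at the reactant end of the path at ωB97M-V/def2-TZVP//B3LYP-D3(BJ)/def2-SVP in the gas phase. Across the methods, on this one geometry the barrier in electronic energy above the minimum at the reactant end of the path in the gas phase comes to 119.6 kcal/mol at B3LYP-D3(BJ)/def2-SVP, 111.2 kcal/mol at M06-2X/def2-TZVP and 110.4 kcal/mol at ωB97M-V/def2-TZVP. The far end of the path comes with a reaction energy of 92.1 kcal/mol in electronic energy between the minima at the two ends of the path at ωB97M-V/def2-TZVP//B3LYP-D3(BJ)/def2-SVP in the gas phase.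

Now the verdicts, one by one. On the height: the blind forecast of 82.0 kcal/mol for the barrier in electronic energy above the minimum at the reactant end of the path at ωB97M-V/def2-TZVP//B3LYP-D3(BJ)/def2-SVP in the gas phase came out 28.4 kcal/mol too low. On the new bond at nitrogen: the blind forecast of 1.75 Å for N4-O2 at the transition state came out 0.28 Å too long. On the imine bond: the forecast of 2.05 Å for N4-C8 came out 0.56 Å too long. On the position of the saddle point: the blind forecast that the transition state would be late holds: this is a late transition state.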